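Groups at the reacting atoms, read off `C[Si:7](C)(C)[CH2:6][C:1](C1OCCO1)=[O:2]>>C[Si:7](C)(C)[O:2][C:1](C1OCCO1)=[CH2:6]`: a trimethylsilyl group sits on the methylene carbon C6, and C6 is bonded to the carbonyl carbon C1, whose other neighbour is a dioxolane ring. As drawn, from left to right, this step is a 1,3-shift of a silyl group from carbon to oxygen.

Left side, `C[Si:7](C)(C)[CH2:6][C:1](=[O:2])C1OCCO1`, is a ketone: O2 is the carbonyl oxygen, bonded to C1 alone. C6 has Si7, two hydrogens and C1 around it. Si7 carries three methyl groups plus C6. The dioxolane ring has five members, two oxygens and three carbons, and its point of attachment is the carbon between the two oxygens, which bears one hydrogen. Right side, `[CH2:6]=[C:1]([O:2][Si:7](C)(C)C)C1OCCO1`, is a silyl enol ether: O2 links Si7 and C1, and C6 is a terminal methylene with two hydrogens and no silicon on it. C1 is an alkene carbon with O2, C6 and the ring carbon as neighbours. Bond changes, as drawn: Si7-O2 forms and Si7-C6 breaks. C6-C1 rises to a double bond. C1-O2 drops to a single bond.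

The two levels differ in how the energy is computed, not in the structures: the geometries are those of B3LYP-D3(BJ)/def2-SVP; the energies are electronic, in the gas phase; a reaction energy is the difference between the reactant and the product, each at its lowest located minimum. From B3LYP-D3(BJ)/def2-SVP to ωB97M-V/def2-TZVP this step's reaction energy goes from -9.2 kcal/mol to -11.2 kcal/mol, a shift of -2.0 kcal/mol. For this class (203 counted steps), the shift has a median of -1.8 kcal/mol, eight of ten from -2.6 kcal/mol to -0.4 kcal/mol; among those counted, this step lies inside that span. For a further step of this class, the class's rule gives that step's reaction energy at ωB97M-V/def2-TZVP as the one at B3LYP-D3(BJ)/def2-SVP less 1.8 kcal/mol, give or take 1.4 kcal/mol, that span's farthest reach from its median; that margin is on the change of level alone. Worked on this step, -9.2 kcal/mol less 1.8 kcal/mol makes -11.0 kcal/mol; the calculation at ωB97M-V/def2-TZVP has -11.2 kcal/mol; the difference, 0.2 kcal/mol, is inside the margin.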